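`[H]/N=C(\C)C(=O)/[NH+:7]=[C-:5]/[H].C=[CH2:4]`

C5 carries one hydrogen and a formal negative charge, and a double bond joins it to N7, which carries a formal positive charge, one hydrogen and an acyl group. The carbonyl carbon of that acyl group is bonded to a carbon bearing a methyl group and a double bond to an imine nitrogen with its own hydrogen. The second molecule is ethene, in which C4 bears H4, a further hydrogen and a double bond to a methylene end. The step as drawn is `[H]/N=C(\C)C(=O)/[NH+:7]=[C-:5]/[H].C=[CH2:4]>>[H]/N=C(\C)C(=O)[NH:7][CH2:5][CH:4]=C`. By its class are meant the steps of two public data sets, computed anew, that share its pattern of bonds formed, broken and changed in order between the same elements. The reacting atoms are C5 and N7 of the first molecule and C4 and H4 of ethene. C4-H4 breaks, and H4 passes to the carbon that carries the formal negative charge: C5-H4 forms. C5-C4 forms in the same step, and C5-N7 drops to a single bond. At the saddle point, C4, C5 and H4 form a three-membered ring, and C5-N7 lies outside it. The carbonyl group, the methyl group and the imine group have no bond on the list of changes, and the double bond from C4 to the methylene end stands in both ethene and the product. The product is a neutral secondary amide with no formal charges: C5 is now a methylene carbon bearing two hydrogens, and the new carbon-carbon bond gives N7 an allyl group in which C4 keeps one hydrogen. Gas phase, electronic energies, barriers from the separated molecules; the geometries come from B3LYP-D3(BJ)/def2-SVP. At B3LYP/def2-SVP this step's barrier is 12.2 kcal/mol, at B3LYP-D3(BJ)/def2-SVP 7.8 kcal/mol: a move by -4.4 kcal/mol. For that change the class's median is -4.5 kcal/mol over 48 steps computed alike; eight of ten lie between -6.2 kcal/mol and -3.6 kcal/mol; this step lies inside that span. What to allow for on a next step of this class computed alike: 1.7 kcal/mol around the barrier at B3LYP/def2-SVP with the class's median added, as in eight of ten or more of these steps. This step's own sum, 7.7 kcal/mol, misses its barrier at B3LYP-D3(BJ)/def2-SVP by 0.1 kcal/mol: within the allowance; taken as it is, the barrier at B3LYP/def2-SVP misses that at B3LYP-D3(BJ)/def2-SVP by 4.4 kcal/mol; this step is one of the 48 steps counted.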